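`N#CC[N:9]=[N+:2]=[N-:6].C[C:1](Oc1ccccc1)=[CH2:7]`

What happens to this azide addition when the phenoxy group on C1 is replaced by a dimethoxymethyl group?

Let us begin with what stays the same. Both reactions use the azide `N#CC[N:9]=[N+:2]=[N-:6]`, and both alkenes carry a methyl group on C1 and end in a methylene carbon, C7. The phenoxy reaction is drawn as `N#CC[N:9]=[N+:2]=[N-:6].C[C:1](Oc1ccccc1)=[CH2:7]>>C[C@@:1]1(Oc2ccccc2)[N:6]=[N:2][N:9](CC#N)[CH2:7]1`. The dimethoxymethyl partner is `[CH2:7]=[C:1](C)C(OC)OC`. In both reactions two new bonds form, N9-C7 and N6-C1, and a five-membered ring closes, giving `C[C@]1(Oc2ccccc2)CN(CC#N)N=N1` and `COC(OC)[C@]1(C)CN(CC#N)N=N1`.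

Now the change. Phenoxy puts an oxygen directly on C1, with a benzene ring behind it. Dimethoxymethyl puts a carbon on C1, and that carbon bears two methoxy groups. C1 gains a bond in the reaction, and the varied group stands right on this reacting atom. That leaves some open questions. How high is each barrier? What does each transition state look like at C1, and what does it look like at C7? Where does each reaction end?

Take the barrier to begin with. Throughout, the level is ωB97M-V/def2-TZVP//B3LYP-D3(BJ)/def2-SVP in the gas phase, the energies are given in electronic energy and a barrier is counted from the separated molecules, unless something else is named. In the calculation, from the dimethoxymethyl member to the phenoxy member the barrier in electronic energy above the separated molecules at ωB97M-V/def2-TZVP//B3LYP-D3(BJ)/def2-SVP in the gas phase goes up by 6.4 kcal/mol, from 16.3 kcal/mol to 22.7 kcal/mol.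

Now the transition states, one bond at a time. Start at the carbon holding the group, where N6 attaches: the optimised structures show N6-C1 at 2.16 Å at the transition state of the phenoxy member and N6-C1 at 2.19 Å at the transition state of the dimethoxymethyl member. The other new bond sits on C7, the neighbour of C1, and there N9-C7 at the transition state of the dimethoxymethyl member, 2.17 Å, is longer than that bond at the transition state of the phenoxy member, 2.13 Å.

Next, set the two new bonds side by side within each member. N9-C7 at the transition state of the phenoxy member, 2.13 Å, and N6-C1, 2.16 Å, are about the same. Likewise, N9-C7 at the transition state of the dimethoxymethyl member, 2.17 Å, and N6-C1, 2.19 Å, are about the same.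

How far have the bonds come, and how evenly? Bond orders are Wiberg bond orders in the IAO basis, at B3LYP-D3(BJ)/def2-SVP. The two members are about the same in the mean share of their change in bond order that the two forming bonds have made and the synchronicity, all at the transition state. As for the position along the path, the transition state is early in both members.

Where does each step end? For the two ring products, the reaction energy in electronic energy between the separate, relaxed molecules of the two sides at ωB97M-V/def2-TZVP//B3LYP-D3(BJ)/def2-SVP in the gas phase for the phenoxy member, -32.7 kcal/mol, is higher than that for the dimethoxymethyl member, -36.1 kcal/mol.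

Finally, the method behind the geometries has its own pair of barriers: the barrier in electronic energy above the separated molecules at B3LYP-D3(BJ)/def2-SVP in the gas phase for the dimethoxymethyl member, 9.5 kcal/mol, is lower than that for the phenoxy member, 14.6 kcal/mol.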